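Bonds to make and break, by label, in `CC[C@@:7]1(C2CCCC2)[CH2:6][C:5](=O)[O:3]1>>CC[C:7](C1CCCC1)=[CH2:6].O=[C:5]=[O:3]`.

The step drawn here, read from left to right, is a loss of carbon dioxide from a beta-lactone ([2+2] cycloreversion to an alkene).

The reactant is `CC[C@@:7]1(C2CCCC2)[CH2:6][C:5](=O)[O:3]1`, a lactone whose ring has four members: one oxygen and three carbons. C5 is the carbonyl carbon, bonded to the ring oxygen O3 and to the methylene carbon C6, which bears two hydrogens. C7 is the ring carbon joined to C6 and O3, and it also bears an ethyl group and a cyclopentyl ring. That carbon is a stereocentre in the drawing of the lactone. Two bonds break, C6-C5 and C7-O3, and the ring opens into two separate molecules. Every atom pair bonded on the product side is already bonded in the lactone, so nothing forms between atoms that were apart; what is made on this side is bond order. C6-C7 rises to a double bond in the alkene `[CH2:6]=[C:7](CC)C1CCCC1`, where C6 is the methylene end and the stereo mark on C7 is gone. O3-C5 rises to a double bond in carbon dioxide, `O=C=O`, whose other oxygen is the carbonyl oxygen of the lactone.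

Reaction energies are differences between the separate, relaxed molecules of the two sides; the comparison is of electronic energies in the gas phase; only the level of the energy changes: the geometries are those of B3LYP-D3(BJ)/def2-SVP. For this step the calculation gives a reaction energy of -4.5 kcal/mol at B3LYP-D3(BJ)/def2-SVP and of -3.7 kcal/mol at ωB97M-V/def2-TZVP; the shift is +0.8 kcal/mol. Among the 172 steps counted for this class, the same change of level shifts the reaction energy by +1.2 kcal/mol in the median, by +0.3 kcal/mol to +1.7 kcal/mol in eight of ten; this step is among those counted and lies inside that span. For a further step of this class, add 1.2 kcal/mol to the value at B3LYP-D3(BJ)/def2-SVP, and the result estimates its reaction energy at ωB97M-V/def2-TZVP, usually to within 0.9 kcal/mol, that span's farthest reach from its median; what the margin covers is the shift's spread among the counted steps, not the error of either level. Applied to this step, the rule turns -4.5 kcal/mol into -3.3 kcal/mol (plus 1.2 kcal/mol), where ωB97M-V/def2-TZVP gives -3.7 kcal/mol; the difference, 0.4 kcal/mol, is inside the margin.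

How often such an estimate holds was counted on some computed cases of the class; for further cases it may hold less often.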